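I start with the drawing: `CC(=O)[C:9]#[N+:1][S-:2].C[C:4](c1cccs1)=[O:5]>>CC(=O)[C:9]1=[N:1][S:2][O:5][C@@:4]1(C)c1cccs1`. C9 carries an acetyl group and a triple bond to N1. N1 carries S2, and the formal charges sit on N1 and S2. In the other molecule, C4 is a carbonyl carbon with a methyl group and a thiophene ring on it, and O5 is its oxygen. C9-C4 forms and S2-O5 forms. C4-O5 drops to a single bond. C9-N1 is drawn triple on the left and double on the right. The acetyl group stays on C9, and the methyl group and the thiophene ring stay on C4. The product has a five-membered ring.

The step drawn here, read from left to right, is a 1,3-dipolar cycloaddition of a nitrile sulfide to a carbonyl group. This way round is one of two ways in which these two partners could add; calculation alone does not settle which way such partners take in an experiment.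

How high is the barrier of this step? And what happens to that number when I change the kind of energy, the level of theory or the medium?

Energies are given in electronic energy at ωB97M-V/def2-TZVP//B3LYP-D3(BJ)/def2-SVP in the gas phase and a barrier is counted from the separated molecules, unless something else is named. My starting number is a barrier of 18.8 kcal/mol at ωB97M-V/def2-TZVP//B3LYP-D3(BJ)/def2-SVP in the gas phase, in electronic energy, above the separated molecules.

Now I walk through the kinds of energy, one at a time. With zero-point energy I have a barrier of 19.8 kcal/mol at ωB97M-V/def2-TZVP//B3LYP-D3(BJ)/def2-SVP in the gas phase, in electronic energy with zero-point energy, above the separated molecules. At B3LYP-D3(BJ)/def2-SVP in the gas phase, electronic energy with zero-point energy in place of electronic energy moves the barrier, counted from the separated molecules, by 1.0 kcal/mol: the two values count as about the same. Enthalpy is next, with a barrier of 19.1 kcal/mol at ωB97M-V/def2-TZVP//B3LYP-D3(BJ)/def2-SVP in the gas phase, in enthalpy, above the separated molecules. At B3LYP-D3(BJ)/def2-SVP in the gas phase, enthalpy in place of electronic energy moves the barrier, counted from the separated molecules, by 0.3 kcal/mol: the two values count as about the same.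

Free energy comes now, and I take the harmonic form: the step has a barrier of 33.7 kcal/mol at ωB97M-V/def2-TZVP//B3LYP-D3(BJ)/def2-SVP in the gas phase, in free energy (harmonic, 1 atm), above the separated molecules. At B3LYP-D3(BJ)/def2-SVP in the gas phase, free energy (harmonic, 1 atm) in place of electronic energy raises the barrier, counted from the separated molecules, by 14.9 kcal/mol.

Then the low modes. In the treatment after Grimme, each vibration's entropy lies between that of a harmonic oscillator and that of a free rotor, the softer the vibration the closer to the rotor, while zero-point energy and enthalpy stay harmonic. With that treatment I write down a barrier of 34.4 kcal/mol at ωB97M-V/def2-TZVP//B3LYP-D3(BJ)/def2-SVP in the gas phase, in free energy (low modes after Grimme, 1 atm), above the separated molecules. At B3LYP-D3(BJ)/def2-SVP in the gas phase, free energy (low modes after Grimme, 1 atm) in place of electronic energy raises the barrier, counted from the separated molecules, by 15.6 kcal/mol.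

The standard state is my last switch among the kinds. In the harmonic form the step has a barrier of 31.8 kcal/mol at ωB97M-V/def2-TZVP//B3LYP-D3(BJ)/def2-SVP in the gas phase, in free energy (harmonic, 1 M), above the separated molecules. With the low modes treated after Grimme, I note a barrier of 32.5 kcal/mol at ωB97M-V/def2-TZVP//B3LYP-D3(BJ)/def2-SVP in the gas phase, in free energy (low modes after Grimme, 1 M), above the separated molecules. At B3LYP-D3(BJ)/def2-SVP in the gas phase, free energy (harmonic, 1 M) in place of electronic energy raises the barrier, counted from the separated molecules, by 13.0 kcal/mol, and at B3LYP-D3(BJ)/def2-SVP in the gas phase, free energy (low modes after Grimme, 1 M) in place of electronic energy raises the barrier, counted from the separated molecules, by 13.7 kcal/mol.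

I turn to the level of theory. On the geometries optimised at B3LYP-D3(BJ)/def2-SVP, the saddle point's and those of the minima on both sides, the barrier in electronic energy above the separated molecules in the gas phase comes to 14.8 kcal/mol at B3LYP-D3(BJ)/def2-SVP, 19.0 kcal/mol at ωB97X-D/def2-SVP, 22.6 kcal/mol at ωB97X-D/def2-TZVP and 18.8 kcal/mol at ωB97M-V/def2-TZVP. Set against B3LYP-D3(BJ)/def2-SVP, ωB97X-D/def2-SVP//B3LYP-D3(BJ)/def2-SVP raises the barrier, counted from the separated molecules, by 4.2 kcal/mol; both barriers are in electronic energy in the gas phase. Set against B3LYP-D3(BJ)/def2-SVP, ωB97X-D/def2-TZVP//B3LYP-D3(BJ)/def2-SVP raises the barrier, counted from the separated molecules, by 7.8 kcal/mol; both barriers are in electronic energy in the gas phase.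

The medium remains, and I take one solvent at a time. Going from the gas phase to a conductor-like polarizable continuum model of toluene at B3LYP-D3(BJ)/def2-SVP, in electronic energy, raises the barrier, counted from the separated molecules, by 2.1 kcal/mol, and going from the gas phase to the SMD (solvation model based on density) continuum model of toluene at B3LYP-D3(BJ)/def2-SVP, in electronic energy, raises the barrier, counted from the separated molecules, by 3.8 kcal/mol. Now the other solvent: going from the gas phase to a conductor-like polarizable continuum model of acetonitrile at B3LYP-D3(BJ)/def2-SVP, in electronic energy, raises the barrier, counted from the separated molecules, by 4.0 kcal/mol, and going from the gas phase to the SMD (solvation model based on density) continuum model of acetonitrile at B3LYP-D3(BJ)/def2-SVP, in electronic energy, raises the barrier, counted from the separated molecules, by 5.1 kcal/mol.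

Where does the step lead? The step ends with a reaction energy of -19.7 kcal/mol at ωB97M-V/def2-TZVP//B3LYP-D3(BJ)/def2-SVP in the gas phase, in electronic energy, between the minima at the two ends of the path. I also note a reaction energy of -4.3 kcal/mol at B3LYP-D3(BJ)/def2-SVP in the gas phase, in electronic energy, between the minima at the two ends of the path.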